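Let us start with what you can read straight off the drawing of `CC(C)=[C:4](O)[NH:2][C-:9]=[NH2+]`. C4 is an alkene carbon. It carries a hydroxyl group, it is doubly bonded to a carbon that bears two methyl groups, and its remaining bond goes to N2. N2 carries one hydrogen and sits between C4 and C9. C9 is drawn with a formal negative charge and a double bond to a terminal nitrogen, which holds two hydrogens and the formal positive charge. So C4, N2 and C9 stand in a row, with N2 in the middle.

Now look at the product, `[H]/[N:2]=[C:9](\N)[C:4](O)=C(C)C`. What has happened? C4 has moved from N2 onto C9. The bond C4-C9 forms and the bond C4-N2 breaks. N2 keeps its hydrogen and is now drawn doubly bonded to C9, the terminal nitrogen is drawn as an amino group, and the formal charges are gone. The hydroxyl group and the two methyl groups stay where they were. At the transition state the reacting atoms form a ring of three atoms: C4, N2 and C9.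

That leaves you with questions the drawing does not answer. Do the two bonds at C4 change together or one after the other? Where on the path does the transition state lie? How high is the barrier?

Two conventions before any number. On energies: unless something else is named, an energy here is an electronic energy at B3LYP-D3(BJ)/def2-SVP in the gas phase, and a barrier is counted from the minimum at the reactant end of the path. On bonding: by bond order is meant the Wiberg bond order in the IAO basis, by charge the IAO charge.

Now walk along the path from the reactant end, and keep your eye on C4 and its two partners. How close is C9, and how firmly does N2 still hold on? In the calculation, 25% into the stretch of the path in which the bonds change, the electronic energy at B3LYP-D3(BJ)/def2-SVP in the gas phase stands at 33.6 kcal/mol above the minimum at the reactant end of the path; C4-C9 is 2.02 Å long (bond order 0.14), C4-N2 is 1.45 Å long (0.94).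

Next, ask where the top of the path is. The computed answer is that the transition state lies at 67% of the stretch of the path in which the bonds change. The height of that top comes out as a barrier of 51.6 kcal/mol in electronic energy above the minimum at the reactant end of the path at B3LYP-D3(BJ)/def2-SVP in the gas phase. On the same geometries, the second method yields a barrier of 52.2 kcal/mol in electronic energy above the minimum at the reactant end of the path at ωB97M-V/def2-TZVP//B3LYP-D3(BJ)/def2-SVP in the gas phase.

Then step just past the top and look at the same two distances and bond orders again. Which partner holds C4 now? Here 74% into the stretch of the path in which the bonds change, the electronic energy at B3LYP-D3(BJ)/def2-SVP in the gas phase stands at 49.7 kcal/mol above the minimum at the reactant end of the path; C4-C9 is 1.55 Å long (bond order 0.83), C4-N2 is 1.80 Å long (0.39).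

That brings you back to the question of sequence, and the calculation settles it: along the path C4-C9 changes before C4-N2.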